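`CC(C)/[CH:2]=[S+:3]/[O-:7].Fc1ccccc1[CH:8]=[CH2:4]`

The ring in which the bonds change at the saddle point has five atoms, C2, S3, O7, C4 and C8, and the reaction as drawn carries these labels: `CC(C)/[CH:2]=[S+:3]/[O-:7].Fc1ccccc1[CH:8]=[CH2:4]>>CC(C)[C@H:2]1[S:3][O:7][CH2:4][C@@H:8]1c1ccccc1F`.

What does each partner bring to that ring? From `CC(C)/[CH:2]=[S+:3]/[O-:7]` come three atoms in a row: C2, which carries an isopropyl group and one hydrogen, then S3, then O7. C2 is doubly bonded to S3, S3 bears a formal plus charge, and O7 bears a formal minus charge. From `[CH2:4]=[CH:8]c1ccccc1F` come two atoms: C8, which carries the aromatic ring with its fluorine ortho to the vinyl group, and C4, the methylene end of the double bond.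

Which ends meet? In the product `CC(C)[C@H:2]1[S:3][O:7][CH2:4][C@@H:8]1c1ccccc1F`, C2 is bonded to C8 and O7 is bonded to C4. Read round the ring of the product, the atoms run C2, S3, O7, C4, C8 and back to C2. The isopropyl group and the aryl group therefore stand on neighbouring ring carbons. C2 and C8 each keep one hydrogen, C4 keeps two, and both C2 and C8 are drawn as stereocentres. Sulfur and oxygen bear no formal charge in the product.

What separates the two drawings? Two bonds form in this step, and the carbon-sulfur double bond and the carbon-carbon double bond of the partners are single bonds in the product. The sulfur-oxygen link is drawn single on both sides. The transition state on this path is the exo one.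

How high is the barrier at this saddle point?

Each number in a solvent rests on single points at the gas-phase geometries, in electronic energy at B3LYP-D3(BJ)/def2-SVP, and is set against the gas phase; the barrier is counted from the complex of the two partners; up to 0.5 kcal/mol counts as about the same. For this exo transition state the calculation finds a barrier of 18.2 kcal/mol in the gas phase. With the conductor-like model, acetonitrile raises the barrier by 0.9 kcal/mol; toluene raises it by 0.4 kcal/mol: the second counts as about the same as in the gas phase. With SMD, acetonitrile lowers the barrier by 0.1 kcal/mol; toluene lowers it by 0.3 kcal/mol: both count as about the same as in the gas phase. For acetonitrile SMD leaves the barrier 1.0 kcal/mol below the conductor-like model's, the larger of the two gaps between the models.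

And the reacting atoms themselves?

By charge is meant the IAO charge. The labelled atoms are C2, S3 and O7 of one partner and C8 and C4 of the other; at them C2-C8 forms, O7-C4 forms, C2-S3 drops to a single bond and C8-C4 drops to a single bond. At the transition state the labelled atoms bear 0.54 e less charge, signs aside, than at the reactant end of the path. Take 100 steps computed alike whose labelled atoms bear over 0.10 e less charge, signs aside, at the transition state: acetonitrile in the conductor-like model lowers the barrier in 31 of them, leaves it about the same in 35 and raises it in 34; this step is among the 34 with the higher barrier; in SMD acetonitrile leaves this step's barrier about the same. A basis as small as def2-SVP describes oxidised sulfur poorly. With the geometries unchanged, a better level, ωB97M-V/def2-TZVP, gives this step a gas-phase barrier of 26.1 kcal/mol.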